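Start at the reactant end of the path, with the two molecules as they go in and the reaction as drawn: `Br[C:4]#[N+:9][O-:2].C[C:5](Oc1ccccc1)=[CH2:6]>>C[C@@:5]1(Oc2ccccc2)[C:4](Br)=[N:9][O:2][CH2:6]1`. The step drawn here, read from left to right, is a 1,3-dipolar cycloaddition of a nitrile oxide to an alkene.

On the left, the nitrile oxide has C4 carrying the bromine and triply bonded to N9, and N9 carries O2. N9 has the positive formal charge, O2 the negative one. In the alkene, C5 holds a methyl group and a phenoxy group, and C6 is the methylene end, joined to C5 by the double bond. On the right, C4, N9, O2, C6 and C5 make up a ring of five atoms. The bromine stays on C4. C5 keeps its methyl and phenoxy groups and ends up with four groups on it, none of them hydrogen. Two bonds form, C4-C5 and O2-C6. C5-C6 drops to a single bond, and C4-N9 drops from triple to double.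

Anyone planning to use this chemistry wants a few things from the calculation: where the top of the climb sits, how tall it is, and how far the new bonds have come once it is reached. A word on the numbers: what follows is electronic energy at B3LYP-D3(BJ)/def2-SVP in the gas phase, with each barrier counted from the complex of the two partners, wherever nothing else is named. One more convention: by bond order is meant the Wiberg bond order in the IAO basis.

Where does the transition state lie? In the calculation, 31% of the stretch of the path in which the bonds change lies before the transition state. How tall is the climb to it? The calculation gives a barrier of 17.0 kcal/mol above the complex of the two partners, in electronic energy at B3LYP-D3(BJ)/def2-SVP in the gas phase. Beside that stands a barrier of 21.4 kcal/mol above the complex of the two partners, in electronic energy at ωB97M-V/def2-TZVP//B3LYP-D3(BJ)/def2-SVP in the gas phase. How far have the two forming bonds come at that point? The two forming bonds have made 26% of their change in bond order at the transition state, on average: by that measure (under 40% early, over 60% late) it is early; where it lies on the way, in per cent of the stretch, is another measure. The path has a single stage.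

Now take C4-C5 and O2-C6 down the other side of the transition state. Once 50% of the stretch of the path in which the bonds change lies behind, the electronic energy at B3LYP-D3(BJ)/def2-SVP in the gas phase has come to 12.7 kcal/mol above the complex of the two partners; C4-C5 measures 2.05 Å (bond order 0.50), O2-C6 measures 2.15 Å (0.45). Keep an eye on C4, C5, O2 and C6 as the ring closes. Once 97% of that stretch lies behind, the energy has come to -28.1 kcal/mol; C4-C5 measures 1.61 Å (bond order 0.91), O2-C6 measures 1.63 Å (0.85).

The path goes on beyond the point at 97% of that stretch: the energy there is still 10.2 kcal/mol above the minimum at the product end of the path. For the step as a whole the calculation arrives at a -38.3 kcal/mol reaction energy between the minima at the two ends of the path, in electronic energy at B3LYP-D3(BJ)/def2-SVP in the gas phase. This step's reaction energy is better taken from ωB97M-V/def2-TZVP, which on the same geometries gives -46.9 kcal/mol.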